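`O=[N+]([O-])c1ccc([C:8]#[N+:1][O-:5])cc1.CS[CH:4]=[CH2:6]>>CS[C@@H:4]1[C:8](c2ccc([N+](=O)[O-])cc2)=[N:1][O:5][CH2:6]1`

`[CH:8]#[N+:1][O-:5].CS[CH:4]=[CH2:6]>>CS[C@H:4]1[CH:8]=[N:1][O:5][CH2:6]1`

Read from left to right, both reactions drawn here are of one class: each is a 1,3-dipolar cycloaddition of a nitrile oxide to an alkene.

Both reactions use the same alkene, methyl vinyl sulfide: C4 carries the methylthio group through sulfur, and C6 is the methylene end. Both also use the same three-atom unit, C8, N1 and O5, the carbon, nitrogen and oxygen of a nitrile oxide, with the formal plus charge on N1 and the formal minus charge on O5. The bond changes are the same in both reactions. Two bonds form: C8-C4 and O5-C6. C4-C6 drops to a single bond, and C8-N1 goes from triple as drawn to double. No bond breaks as drawn.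

Note to self: the one thing changed is the group on C8. In the 4-nitrophenyl member, C8 is bonded straight to a benzene ring, and the nitro group sits para to that point of attachment. In the hydrogen member, C8 carries a plain hydrogen. In both cases the group stands directly on a reacting atom, the carbon that gains the new C8-C4 bond.

Products: each is an isoxazoline, a ring running C4, C8, N1, O5, C6 and back to C4. The methylthio group stays on C4. C8 keeps its group, the 4-nitrophenyl ring in the 4-nitrophenyl member and hydrogen in the hydrogen member.

Which barrier is the lower is said only for gaps over 1.0 kcal/mol; both members' barriers are counted from the separated molecules; every barrier below is an electronic energy in the gas phase; each structure is the one optimised at B3LYP-D3(BJ)/def2-SVP, whatever the level of its energy.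

At B3LYP-D3(BJ)/def2-SVP one finds a barrier of 10.8 kcal/mol for the 4-nitrophenyl member and of 13.4 kcal/mol for the hydrogen member: the two lie 2.6 kcal/mol apart, and the 4-nitrophenyl member has the lower barrier.

At B3LYP-D3(BJ)/def2-TZVP, the 4-nitrophenyl member has a barrier of 14.1 kcal/mol and the hydrogen member one of 15.6 kcal/mol; the 4-nitrophenyl member's is the lower by 1.5 kcal/mol.

Set against B3LYP-D3(BJ)/def2-SVP, B3LYP-D3(BJ)/def2-TZVP moves the 4-nitrophenyl member's barrier by +3.3 kcal/mol and the hydrogen member's by +2.2 kcal/mol; the gap, the hydrogen member's barrier less the 4-nitrophenyl member's, goes from +2.6 kcal/mol to +1.5 kcal/mol: a move of 1.1 kcal/mol.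

Across 781 counted pairs of 884 reactions in this class, by size, the median move is 2.8 kcal/mol for a barrier and 0.3 kcal/mol for a gap, and eight gaps of ten move by 0.7 kcal/mol or less; of the 445 pairs whose gap is called at B3LYP-D3(BJ)/def2-SVP, the order is kept at B3LYP-D3(BJ)/def2-TZVP by 378, turned round by none and too close to call for 67; the count holds this pair too.

Where a further pair of the class comes in, the gap at B3LYP-D3(BJ)/def2-TZVP is usually found within 0.7 kcal/mol of the gap at B3LYP-D3(BJ)/def2-SVP; the barriers themselves move at least twice as far: 2.8 kcal/mol in the median against 0.3 kcal/mol; the 0.7 kcal/mol comes from the spread of the gaps' moves and holds nothing of the error of either level.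

Here the gap moves by 1.1 kcal/mol and so lies beyond the 0.7 kcal/mol that eight of ten keep; the pair's order holds: the 4-nitrophenyl member has the lower barrier at B3LYP-D3(BJ)/def2-SVP and at B3LYP-D3(BJ)/def2-TZVP.

How often such an estimate holds was counted on some computed cases of the class; for further cases it may hold less often.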